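`C=[C:1]([N:5](C)[N:7]=O)[CH2:6]C`

C6-N7 forms, C6-C1 breaks and N5-N7 breaks in the reaction on the board today: `C=[C:1]([N:5](C)[N:7]=O)[CH2:6]C>>C[CH2:6][N:7]=O.C=[C:1]=[N:5]C`. The steps classed with this one are steps that start from one molecule, taken from a public data set and computed anew; they share one pattern of bonds with it: a carbon-nitrogen bond forms, a carbon-carbon bond breaks, a nitrogen-nitrogen bond breaks and a carbon-nitrogen single bond becomes a double bond. Membership goes by the changing bonds and by which of them share an atom, not by what else the molecule bears; the largest member has 9 non-hydrogen atoms.

What do you have at the start? You have `C=[C:1]([N:5](C)[N:7]=O)[CH2:6]C`, and its C1 carries three things: a methylene end through a double bond, the nitrogen N5, and the carbon C6. What sits on C6? It is a methylene carbon with a methyl group on it, which gives C1 an ethyl group. And what sits on N5? Beside C1, it carries a methyl group and N7, and N7 is the nitrogen of a nitroso group, joined to its oxygen by a double bond. At the saddle point the reacting atoms C1, N5, N7 and C6 form a ring of four atoms. What comes out at the far end? You get two molecules. One is `C[CH2:6][N:7]=O`, where the new bond gives N7 the ethyl group, with C6 as its point of attachment. The other is the ketenimine `C=[C:1]=[N:5]C`: N5-C1 rises to a double bond, C1 now stands between two double bonds, and N5 bears the methyl group and C1.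

In this class one molecule passes through the saddle point; level, geometries and harmonic frequencies: B3LYP-D3(BJ)/def2-SVP, gas phase; both barriers count from the minimum at the reactant end of the path. The energy that vibrations keep at absolute zero, the zero-point energy, differs between starting point and saddle point: that difference is added to the electronic barrier. The electronic barrier of this step, 82.8 kcal/mol, becomes 78.6 kcal/mol with zero-point energy: the correction amounts to -4.2 kcal/mol. -3.0 kcal/mol is the median correction over 55 of the class's steps, and -3.9 kcal/mol to -1.9 kcal/mol holds four in five of them; the step told here lies under that range. With only the electronic barrier of a further step in hand: take off 3.0 kcal/mol, keep 1.1 kcal/mol as margin; at least four of five counted steps lay inside. On this step the rule predicts 79.8 kcal/mol, the calculation finds 78.6 kcal/mol, 1.2 kcal/mol away, outside the margin.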